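A sceptic asks what the drawing alone can tell: `c1c(-c2ccc(F)cc2F)c([CH:4]=[O:2])sc1.CC1N([C:9]N(C)C=1C)C.CO>>Cc1c(n([c:9]([C@@H:4]([O-:2])c2c(ccs2)-c2ccc(cc2F)F)[n+]1C)C)C.CO`. What happens here is an addition of an N-heterocyclic carbene to an aldehyde, with methanol beside the oxygen. On one side, C4 carries O2 and a hydrogen, and it is bonded to a carbon of a thiophene ring, next to the ring sulfur. The neighbouring thiophene carbon bears a phenyl ring with two fluorines. On the other side, C9 lies in a ring between two nitrogens, each bearing a methyl group. The other two ring carbons each carry a methyl group as well. The methanol stands unchanged on both sides of the arrow.

What must happen is plain from the drawing: C4-C9 forms, and O2-C4 drops to a single bond. In the product, C4 carries four substituents: O2, C9, the thiophene carbon and its hydrogen. The drawing leaves everything else open. How close do C4 and C9 stand at the transition state? How much has the carbon-oxygen bond changed there? How large is the barrier, and where does the step finish?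

Bond orders need a definition: bond orders are Wiberg values, computed with GFN2-xTB. The two carbons show C4-C9 of length 2.12 Å in the transition structure, with a C4-C9 bond order of 0.36. The carbonyl group shows an O2-C4 bond order of 1.59. What does a finished bond between these carbons look like? For comparison, the calculation finds a C4-C9 distance of 1.52 Å at the path's end.

Only now can energies be weighed. OrbMol v2 (a neural network potential) provided the energies and structures. The potential approximates ωB97M-V with def2-TZVPD. The electronic energies were corrected by a small network taught on like steps at the potential's target DFT level. One convention covers them: counting starts at the path's first minimum, in gas-phase electronic energy; in that minimum the molecules form one complex. What does the step cost? The calculation yields a 5.7 kcal/mol barrier. And where does the step finish? It comes out with a reaction energy of -9.9 kcal/mol between the two end minima, with the products together as one complex. One arrangement and conformer of the partners was followed, and a lower one is not ruled out. A hydrogen bond that is not drawn joins a hydroxyl hydrogen of the methanol to O2 at all three points.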